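`C[C:1]1=[CH:4][C:9](=O)[C@H:8]1C1CCCC1`

A methyl group sits on C1, a cyclopentyl group and one hydrogen sit on C8, and the carbonyl oxygen sits on C9, the ring neighbour of C8, in the four-membered ring of the step `C[C:1]1=[CH:4][C:9](=O)[C@H:8]1C1CCCC1>>C/[C:1]([CH:4]=[C:9]=O)=[CH:8]/C1CCCC1`. C4 carries one hydrogen and lies between C1 and C9. Reading the two sides against each other, C9-C8 breaks, C1-C8 rises to a double bond, C4-C1 drops to a single bond and C9-C4 rises to a double bond. C9 then holds double bonds to C4 and to its oxygen.

The step drawn here, read from left to right, is an electrocyclic ring opening of a cyclobutenone to a vinylketene.

The drawing leaves three things open. How high is the saddle point above the ring? How do the two sides of the step compare in energy? And how far do these numbers differ from one level to another? The saddle point and the minima on both sides were optimised at B3LYP-D3(BJ)/def2-SVP, and every other level named below is a single point on those geometries.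

Before any number can be weighed, its terms must be plain: the level is B3LYP-D3(BJ)/def2-SVP in the gas phase and the energies are given in electronic energy, unless something else is named; a barrier is counted from the reactant at its lowest located minimum. For the height of the saddle point, the calculation finds a barrier of 29.9 kcal/mol in electronic energy above the reactant at its lowest located minimum at B3LYP-D3(BJ)/def2-SVP in the gas phase. Setting the open chain against the ring, it has a reaction energy in electronic energy between the separate, relaxed molecules of the two sides at B3LYP-D3(BJ)/def2-SVP in the gas phase that comes to 0.4 kcal/mol.

Those are the figures of one level, and a sceptic asks for a second. The next candidate changes the basis set alone. For the saddle point, these single points yield a barrier of 27.8 kcal/mol in electronic energy above the reactant at its lowest located minimum at B3LYP-D3(BJ)/def2-TZVP//B3LYP-D3(BJ)/def2-SVP in the gas phase. The two sides of the step come out with a reaction energy in electronic energy between the separate, relaxed molecules of the two sides at B3LYP-D3(BJ)/def2-TZVP//B3LYP-D3(BJ)/def2-SVP in the gas phase that comes to -2.7 kcal/mol. What is the shift in the barrier? Set against B3LYP-D3(BJ)/def2-SVP, B3LYP-D3(BJ)/def2-TZVP//B3LYP-D3(BJ)/def2-SVP lowers the barrier, counted from the reactant at its lowest located minimum, by 2.1 kcal/mol, both in electronic energy in the gas phase.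

What remains to be asked of a level that differs in both functional and basis set? The saddle point there stands at a barrier of 33.5 kcal/mol in electronic energy above the reactant at its lowest located minimum at M06-2X/6-31G(d)//B3LYP-D3(BJ)/def2-SVP in the gas phase. For the two sides, the single points have a reaction energy in electronic energy between the separate, relaxed molecules of the two sides at M06-2X/6-31G(d)//B3LYP-D3(BJ)/def2-SVP in the gas phase that comes to 2.9 kcal/mol. And the shift in the barrier? Set against B3LYP-D3(BJ)/def2-SVP, M06-2X/6-31G(d)//B3LYP-D3(BJ)/def2-SVP raises the barrier, counted from the reactant at its lowest located minimum, by 3.6 kcal/mol, both in electronic energy in the gas phase.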